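Take the drawing as it stands: `[CH3:1][OH:3].C[C@H](c1ccc(Br)cc1)[CH:9]=[O:6]>>[CH2:1]=[O:3].C[C@H](c1ccc(Br)cc1)[CH2:9][OH:6]`. The step drawn here, read from left to right, is an uncatalysed transfer of two hydrogens from an alcohol to a carbonyl group. What sits on the reacting atoms? On the left you have methanol: C1 carries three hydrogens, H1 among them, and O3, which carries H3. Its partner is an aldehyde. The carbonyl carbon C9 carries O6, one hydrogen and a neighbouring carbon. That neighbour is a stereocentre, and it bears a methyl group, a hydrogen and a benzene ring with bromine para to the chain. Which hydrogens change partner? You can read both off the hydrogen counts of the labelled atoms, and both start on methanol. H1 is the one on carbon: H1-C1 breaks and H1-C9 forms. H3 is the one on oxygen: O3-H3 breaks and H3-O6 forms. What is new on the right? In formaldehyde, C1-O3 rises to a double bond and C1 bears two hydrogens. In the alcohol, C9-O6 drops to a single bond, C9 bears two hydrogens and O6 bears the former H3. In this class two molecules meet at the saddle point; its barriers here are measured from the separated molecules, at B3LYP-D3(BJ)/def2-SVP, gas phase, on that level's own geometries and harmonic frequencies. Zero-point energy is what a molecule's vibrations keep at absolute zero; a barrier takes in its change from starting point to saddle point. -2.1 kcal/mol: that is the correction of this step, whose barrier is 21.1 kcal/mol in electronic energy and 19.0 kcal/mol with zero-point energy. 131 steps of the class are counted: their median correction is -2.4 kcal/mol, and four of five run from -2.9 kcal/mol to -2.0 kcal/mol; this step's correction lies inside that range. An estimate for a further step of the class: its electronic barrier with 2.4 kcal/mol taken off, give or take 0.5 kcal/mol; at least four counted steps in five bear that out. Here: 18.7 kcal/mol with the median correction, 19.0 kcal/mol by the calculation: 0.3 kcal/mol apart, inside the margin. On the same geometries the more reliable ωB97M-V/def2-TZVP gives this step an electronic barrier of 30.5 kcal/mol.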